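At the reactant end of the path, before any bond has started to change, I have two partners on the page: the nitrile oxide `CC#[N+][O-]` and the thiocarbonyl compound `O=[N+]([O-])c1ccc(C(=S)c2ccccc2)cc1`. The whole change as drawn is `C[C:9]#[N+:4][O-:8].O=[N+]([O-])c1ccc([C:7](c2ccccc2)=[S:1])cc1>>C[C:9]1=[N:4][O:8][C@@:7](c2ccccc2)(c2ccc([N+](=O)[O-])cc2)[S:1]1`. The step drawn here, read from left to right, is a 1,3-dipolar cycloaddition of a nitrile oxide to a thiocarbonyl group.

I start with the small partner, as I would with any scheme. Its working part is a line of three atoms: C9, N4 and O8. C9 carries a methyl group and is joined to N4 by a triple bond as drawn. N4 has the formal plus charge. O8 is bonded to N4 alone and has the formal minus charge. Each partner is neutral overall.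

Now the other partner. Its working part is the double bond between C7 and S1. S1 carries nothing beyond that bond. C7 carries two aryl rings: a plain phenyl ring, and a phenyl ring with a nitro group para to the carbon attached to C7. The nitro group sits on that ring and on no reacting atom. No hydrogen sits on C7, S1, C9, N4 or O8, and the methyl group on C9 is the one alkyl group at the reacting atoms.

Then the bonds. Two new bonds form, and each joins an end of the nitrile oxide to an end of the thiocarbonyl group. C9-S1 is a new bond, from the nitrile oxide carbon to the sulfur. O8-C7 is a new bond, from the oxygen to the thiocarbonyl carbon. S1-C7 drops to a single bond. C9-N4, triple as drawn in the nitrile oxide, is a double bond in the product. N4-O8 is drawn as a single bond on both sides, and the formal charges on N4 and O8 are gone from the product. At the saddle point the reacting atoms form a ring of five atoms.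

Every atom of both partners stays in the one product, and nothing leaves. C9 keeps its methyl group. C7 keeps both aryl rings and now holds O8 and S1 as well, four different groups on one carbon, drawn as a single configuration.

Counted from the complex of the two partners, the energies are electronic, at B3LYP-D3(BJ)/def2-SVP in the gas phase; how far a bond has come is measured by the share made of its change in Wiberg bond order from end to end of the path. The step has a barrier of 9.5 kcal/mol and a reaction energy of -24.4 kcal/mol. At the saddle point C9-S1 measures 2.35 Å (bond order 0.33) and O8-C7 measures 2.46 Å (bond order 0.18). On the mean the two forming bonds have come 25% of their way at the saddle point; the 68 steps of its class computed alike show a median of 23%, eight of ten between 18% and 24%: this step lies at the upper edge of that span, within a point of its end. Of these steps the half with a reaction energy of -35.1 kcal/mol or under has its saddle points at a median of 20%, the other half at 24%: in this class the bonds have come less far at the saddle points of the more downhill steps; this step is of the less downhill half. Its class beside two others computed alike, in the order of their median reaction energies; each gives that median and the median of how far the bonds have come at the saddle points: this step's class, 68 steps: -35.1 kcal/mol, 23%; an uncatalysed four-centre hydrosilylation of an imine, 47 steps: -28.6 kcal/mol, 46%; a [2,3]-sigmatropic rearrangement of a propargylic sulfenate to an allenyl sulfoxide, 72 steps: +4.1 kcal/mol, 50%. Within 5 points of the median of this step's class: there lie eight of ten or more of its steps, and so much a next step of the class has to allow for; less far the more downhill that next step is. With the geometries unchanged, a better level, ωB97M-V/def2-TZVP, gives this step a reaction energy of -35.6 kcal/mol. At ωB97M-V/def2-TZVP the median reaction energy for this step's class would be about -45 kcal/mol in place of -35.1 kcal/mol. At ωB97M-V/def2-TZVP the median reaction energy for the [2,3]-sigmatropic rearrangement of a propargylic sulfenate to an allenyl sulfoxide would be about -4 kcal/mol in place of +4.1 kcal/mol, so over half of the steps counted for it are downhill, not uphill.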